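How high is the barrier for `C[CH:2]1C[C:7]1(NO)[OH:8].[NH:3]=[CH2:4]>>C[CH:2](C[C:7](NO)=[O:8])[CH2:4][NH2:3]`, and how far does that number differ from level to level?

Let us start with the bonds. C2-C4 forms and N3-H8 forms, while C2-C7 breaks and O8-H8 breaks. Now read the structures. On the left, C2 and C7 belong to a three-membered carbon ring. C2 carries a methyl group, and C7 carries the hydroxyl oxygen O8, with H8 on it, plus a nitrogen that bears its own hydroxyl group. The partner has a double bond between N3 and C4, with C4 as a methylene end. With C2-C7 broken, the ring is open. C7-O8 rises to a double bond, and C4-N3 drops to a single bond. H8 moves from O8 to N3, and C2 ends up bonded to C4. All of this happens in the same step, and at its saddle point the reacting atoms form a ring of six atoms: C2, C4, N3, H8, O8 and C7.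

That saddle point and the minima on both sides were optimised at B3LYP-D3(BJ)/def2-SVP, and every other level is a single point on those structures. Two questions stay open. How high does the saddle point lie above the separated molecules at each level? How large is the shift between levels, and in which direction?

What follows is electronic energy at B3LYP-D3(BJ)/def2-SVP in the gas phase wherever nothing else is named, with each barrier counted from the separated molecules. For this step the calculation gives a barrier of 15.1 kcal/mol in electronic energy above the separated molecules at B3LYP-D3(BJ)/def2-SVP in the gas phase.

Next comes the single point at M06-2X/def2-TZVP. Here the step has a barrier of 25.3 kcal/mol in electronic energy above the separated molecules at M06-2X/def2-TZVP//B3LYP-D3(BJ)/def2-SVP in the gas phase. Going from B3LYP-D3(BJ)/def2-SVP to M06-2X/def2-TZVP//B3LYP-D3(BJ)/def2-SVP, in electronic energy in the gas phase, raises the barrier, counted from the separated molecules, by 10.2 kcal/mol.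

The remaining level is ωB97M-V/def2-TZVP. This single point yields a barrier of 25.6 kcal/mol in electronic energy above the separated molecules at ωB97M-V/def2-TZVP//B3LYP-D3(BJ)/def2-SVP in the gas phase. Going from B3LYP-D3(BJ)/def2-SVP to ωB97M-V/def2-TZVP//B3LYP-D3(BJ)/def2-SVP, in electronic energy in the gas phase, raises the barrier, counted from the separated molecules, by 10.5 kcal/mol.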